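In the labelled step `Br[C:4]1=[CH:1][CH2:7][S:5][CH:9]=[CH:6]1>>Br/[C:4]([CH:1]=[CH2:7])=[CH:6]/[CH:9]=[S:5]`, bromine sits on C4, and the saturated methylene carbon C7 stands next to the ring sulfur S5. C7 is also bonded to C1, and S5 is also bonded to C9. The ring as drawn holds six atoms, with double bonds at C1-C4 and C6-C9. The bromine-bearing carbon C4 is bonded to C1 and C6, so bromine stands on neither end of the bond that goes. That bond is S5-C7, which breaks. C7-C1 rises to a double bond, S5-C9 rises to a double bond, and C4-C6 rises to a double bond. C1-C4 drops to a single bond, and C6-C9 drops to a single bond.

As drawn, from left to right, this step is a six-electron ring opening of a 2H-thiopyran, in which the bond from sulfur to the saturated ring carbon breaks, to an open-chain thiocarbonyl compound with a cis middle double bond.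

From these structures the opening should be clearly uphill. The forecaster reasoned that the reactant gives up a robust carbon-sulfur single bond and an intact ring. It thought that the conjugated open chain would be a gain. The new carbon-sulfur double bond should still be weak because of poor overlap between the carbon and sulfur orbitals. The thiocarbonyl end was thought to be a high-energy group beside the cyclic sulfide. The forecaster expected this uphill balance to push the transition state late and the barrier up.

Energies can now enter. Here the level is ωB97M-V/def2-TZVP//B3LYP-D3(BJ)/def2-SVP in the gas phase, energies are told in electronic energy and a barrier is measured from the reactant at its lowest located minimum, save where something else is named. The calculation assigns the opening a 30.8 kcal/mol barrier at ωB97M-V/def2-TZVP//B3LYP-D3(BJ)/def2-SVP in the gas phase, in electronic energy, above the reactant at its lowest located minimum. The blind forecast of 30.0 kcal/mol for the barrier in electronic energy above the reactant at its lowest located minimum at ωB97M-V/def2-TZVP//B3LYP-D3(BJ)/def2-SVP in the gas phase was 0.8 kcal/mol too low, which counts as a hit.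

The saddle point and its minima stay as they stand for the next comparison. On the geometries optimised at B3LYP-D3(BJ)/def2-SVP, the saddle point's and those of the minima on both sides, the barrier in electronic energy above the reactant at its lowest located minimum in the gas phase comes to 22.5 kcal/mol at B3LYP-D3(BJ)/def2-SVP, 22.3 kcal/mol at B3LYP/6-31G(d), 23.1 kcal/mol at B3LYP-D3(BJ)/def2-TZVP, 28.9 kcal/mol at ωB97X-D/def2-SVP and 30.8 kcal/mol at ωB97M-V/def2-TZVP. Each value can then be set against the level of the geometries. In electronic energy in the gas phase, the change from B3LYP-D3(BJ)/def2-SVP to B3LYP/6-31G(d)//B3LYP-D3(BJ)/def2-SVP moves the barrier, counted from the reactant at its lowest located minimum, by 0.2 kcal/mol: the two values count as about the same. Next, in electronic energy in the gas phase, the change from B3LYP-D3(BJ)/def2-SVP to B3LYP-D3(BJ)/def2-TZVP//B3LYP-D3(BJ)/def2-SVP moves the barrier, counted from the reactant at its lowest located minimum, by 0.6 kcal/mol: the two values count as about the same. Then, in electronic energy in the gas phase, the change from B3LYP-D3(BJ)/def2-SVP to ωB97X-D/def2-SVP//B3LYP-D3(BJ)/def2-SVP raises the barrier, counted from the reactant at its lowest located minimum, by 6.4 kcal/mol.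

Four continuum settings come at the close of this survey. Going from the gas phase to a conductor-like polarizable continuum model of acetonitrile at B3LYP-D3(BJ)/def2-SVP, in electronic energy, moves the barrier, counted from the reactant at its lowest located minimum, by 0.4 kcal/mol: the two values count as about the same. In turn, going from the gas phase to the SMD (solvation model based on density) continuum model of acetonitrile at B3LYP-D3(BJ)/def2-SVP, in electronic energy, moves the barrier, counted from the reactant at its lowest located minimum, by 0.5 kcal/mol: the two values count as about the same. The second solvent comes next. Going from the gas phase to a conductor-like polarizable continuum model of toluene at B3LYP-D3(BJ)/def2-SVP, in electronic energy, moves the barrier, counted from the reactant at its lowest located minimum, by 0.2 kcal/mol: the two values count as about the same, and going from the gas phase to the SMD (solvation model based on density) continuum model of toluene at B3LYP-D3(BJ)/def2-SVP, in electronic energy, moves the barrier, counted from the reactant at its lowest located minimum, by 0.2 kcal/mol: the two values count as about the same.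

The open chain remains. The step costs a reaction energy of 26.2 kcal/mol at ωB97M-V/def2-TZVP//B3LYP-D3(BJ)/def2-SVP in the gas phase, in electronic energy, between the minima at the two ends of the path. The same path carries a reaction energy of 20.2 kcal/mol at B3LYP-D3(BJ)/def2-SVP in the gas phase, in electronic energy, between the minima at the two ends of the path. The opening also has a reaction energy of 19.2 kcal/mol at ωB97M-V/def2-TZVP//B3LYP-D3(BJ)/def2-SVP in the gas phase, in electronic energy, between the reactant and the product, each at its lowest located minimum. The blind forecast of 12.0 kcal/mol for the reaction energy in electronic energy between the reactant and the product, each at its lowest located minimum at ωB97M-V/def2-TZVP//B3LYP-D3(BJ)/def2-SVP in the gas phase was 7.2 kcal/mol too low.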